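`Fc1c(F)c(F)c(CC[S@@H+:6][SiH2-:7])c(F)c1F`

Notes to self on this one, starting from the drawing. The sulfur S6 carries three things: the hydrogen H6, the silicon Si7, and a two-carbon chain that runs out to a benzene ring with five fluorines on it. The chain is two methylene groups, one of them directly on S6, the other directly on the ring. Si7 has two hydrogens of its own next to its bond to S6. Formal charges as drawn: plus on S6, minus on Si7, so the left side is neutral overall with both charges on neighbouring atoms.

The whole step as drawn: `Fc1c(F)c(F)c(CC[S@@H+:6][SiH2-:7])c(F)c1F>>Fc1c(F)c(F)c(CC[S:6][SiH3:7])c(F)c1F`

As drawn, from left to right, this step is a shift of a hydrogen from sulfur to silicon in the Lewis adduct of a silylene with a single thiol molecule, the second half of the insertion into the S-H bond, computed in the gas phase.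

On the right-hand side S6 holds only the chain and Si7, Si7 carries three hydrogens, and both formal charges are gone. The ring, its fluorines and the chain look the same on both sides of the arrow, so the drawing puts all the change at three atoms: S6, Si7 and H6. Two bonds are at stake, one each way: Si7-H6 forms and S6-H6 breaks. Si7 and S6 stay bonded on both sides of the arrow, drawn single each time, so that bond is neither formed nor broken here. H6 is the one atom that changes its neighbour.

Two conventions for everything below. Unless something else is named, barriers are counted from the minimum at the reactant end of the path and given in electronic energy, in the gas phase, at B3LYP-D3(BJ)/def2-SVP. Charges are IAO charges and bond orders are Wiberg bond orders in the IAO basis.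

Now along the path from the reactant end, with H6 and its two neighbours in view. The two bonds to watch are Si7-H6 and S6-H6. 9% into the stretch of the path in which the bonds change, the electronic energy at B3LYP-D3(BJ)/def2-SVP in the gas phase stands at 9.3 kcal/mol above the minimum at the reactant end of the path; Si7-H6 is 2.22 Å long (bond order 0.08), S6-H6 is 1.37 Å long (0.89). The path has a single stage.

How high is the climb from the reactant minimum to the transition state? The climb comes out as a 13.3 kcal/mol barrier above the minimum at the reactant end of the path, in electronic energy at B3LYP-D3(BJ)/def2-SVP in the gas phase. Beside it stands a 17.1 kcal/mol barrier above the minimum at the reactant end of the path, in electronic energy at ωB97M-V/def2-TZVP//B3LYP-D3(BJ)/def2-SVP in the gas phase.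

Where on the stretch does the transition state lie? The transition state is reached at 59% of the stretch of the path in which the bonds change. And how far have the two bonds got there, going by bond order? The two forming and breaking bonds have made 55% of their change in bond order at the transition state, on average: by that measure (under 40% early, over 60% late) it is central; where it lies on the way, in per cent of the stretch, is another measure.

Past the saddle, the atoms to look at are again H6, S6 and Si7. 99% into the stretch of the path in which the bonds change, the electronic energy at B3LYP-D3(BJ)/def2-SVP in the gas phase stands at 5.1 kcal/mol above the minimum at the reactant end of the path; Si7-H6 is 1.50 Å long (bond order 0.88), S6-H6 is 2.04 Å long (0.10). The point at 99% of that stretch is not the path's end: its energy stands 50.8 kcal/mol above the minimum at the product end of the path. For the whole step the calculation gives a -45.7 kcal/mol reaction energy between the minima at the two ends of the path, in electronic energy at B3LYP-D3(BJ)/def2-SVP in the gas phase.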